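`CC(C)O[C@@H:8]([O:1][CH:6]=[CH2:2])[CH:7]=[CH2:9]>>CC(C)O/[CH:8]=[CH:7]/[CH2:9][CH2:2][CH:6]=[O:1]`

`c1cc([C@@H:8]([O:1][CH:6]=[CH2:2])[CH:7]=[CH2:9])ccn1>>c1cc(/[CH:8]=[CH:7]/[CH2:9][CH2:2][CH:6]=[O:1])ccn1`

The pair shown is made of two reactions of a single class: from left to right as drawn, a Claisen-type [3,3]-sigmatropic rearrangement of an allyl vinyl or allyl aryl ether, sulfide or amine each time.

The two reactions differ in one group, the one on C8: an isopropoxy group in the isopropoxy member, a 4-pyridyl group in the 4-pyridyl member. On the left-hand side of each reaction stands an ether in which O1 links C8 to a vinyl group made up of C6 and C2. C8 is a stereocentre that also bears a hydrogen and a second vinyl group, made up of C7 and C9. On the right-hand side stands an open-chain aldehyde, with C6 as the aldehyde carbon and O1 as its oxygen; the chain runs through C2 and C9 to a trans double bond between C7 and C8. C2-C9 is the new bond, and O1-C8 is lost. C6-O1 rises to a double bond, as does C8-C7, while C2-C6 and C7-C9 each drop to a single bond. The changed group sits directly on C8 on both sides: on an atom of the lost bond at the left, on an atom of the new double bond at the right. The isopropoxy group is attached to C8 through its oxygen, the 4-pyridyl group through the ring carbon opposite the ring nitrogen.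

The same structures, those optimised at B3LYP-D3(BJ)/def2-SVP, are used at both levels; the reaction energies compared are electronic ones, for the gas phase; for both members the reaction energy is taken between the reactant and the product, each at its lowest located minimum, right-hand side less left-hand side; a difference of 1.0 kcal/mol or less is too close to call; above that, the lower reaction energy is the more negative or less positive one.

At M06-2X/def2-TZVP the isopropoxy member shows a reaction energy of -15.2 kcal/mol, the 4-pyridyl member one of -18.3 kcal/mol, so that the 4-pyridyl member lies 3.1 kcal/mol lower.

Taken at ωB97M-V/def2-TZVP, the reaction energy is -16.3 kcal/mol in the isopropoxy member's case and -19.8 kcal/mol in the 4-pyridyl member's, so that the 4-pyridyl member lies 3.5 kcal/mol lower.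

The difference, the 4-pyridyl member's reaction energy less the isopropoxy member's, is itself a reaction energy: that of a formal exchange, the 4-pyridyl member's reaction run forwards and the isopropoxy member's run backwards.

The step from M06-2X/def2-TZVP to ωB97M-V/def2-TZVP changes the reaction energy of the isopropoxy member by -1.1 kcal/mol and that of the 4-pyridyl member by -1.5 kcal/mol; with its sign, the difference is -3.1 kcal/mol before and -3.5 kcal/mol after the change, 0.4 kcal/mol apart.

From 1,490 reactions of this class 1,459 pairs were formed and counted: one reaction energy shifts by 2.6 kcal/mol and a pair's difference by 0.3 kcal/mol (median sizes); in eight pairs out of ten the difference changes by 0.5 kcal/mol at most; 1,037 pairs can be ranked at M06-2X/def2-TZVP, and at ωB97M-V/def2-TZVP the ranking is unchanged in 982, reversed in none and lost, as too close, in 55; this pair is part of that count.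

For a pair of the class that was not counted, take the difference at ωB97M-V/def2-TZVP to be its value at M06-2X/def2-TZVP: within 0.5 kcal/mol of that value eight times out of ten; the lower member stays the lower in 982 of 1,037 pairs that can be ranked; one reaction energy alone shifts by 2.6 kcal/mol in the median, at least double the 0.3 kcal/mol of a difference; whether either level is right in itself, these counts do not say.

For this pair the rule is off by 0.4 kcal/mol, a miss within the 0.5 kcal/mol that covers eight pairs in ten; at M06-2X/def2-TZVP as at ωB97M-V/def2-TZVP, the lower reaction energy belongs to the 4-pyridyl member.

How often such an estimate holds was counted on some computed cases of the class; for further cases it may hold less often.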